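The bonds to make and break in `CC(=O)/[CH:3]=[N+:6](\C)[CH2-:4].FC(F)(F)[CH:1]=[CH2:2]>>CC(=O)[C@@H:3]1[N:6](C)[CH2:4][C@@H:1](C(F)(F)F)[CH2:2]1` are few: C3-C2 forms, C4-C1 forms, and C2-C1 drops to a single bond. No bond has to be cut outright. Nothing leaves either: the product holds every atom of both partners, with no by-product to deal with.

On the left stand two partners. One is an azomethine ylide. Its C3 carries a hydrogen and an acetyl group and is double-bonded to N6. N6 carries a methyl group and a formal plus charge. C4 is a methylene carbon on N6 with a formal minus charge. The other partner is a simple alkene: C1 carries one hydrogen and a trifluoromethyl group, and C2 is the methylene end.

The connections as drawn pair the ends up. C3, the carbon with the acetyl group, takes C2, the methylene end of the alkene. C4 takes C1, the carbon with the trifluoromethyl group.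

Walk around the product and the atoms run N6, C3, C2, C1, C4 and back to N6: a five-membered ring, a pyrrolidine. The acetyl group stays on C3 and the trifluoromethyl group stays on C1, with C2 between them. N6 ends up neutral, with three single bonds, to C3, C4 and its methyl group, and the formal charges of the ylide are gone. C4-N6 is drawn as a single bond on both sides of the arrow. C3 and C1 are stereocentres in the product: each carries four different groups, and the drawing defines the configuration at both.

Both new carbon-carbon bonds belong to this one step, and the saddle point between the partners and the product has the exo shape, with the acetyl carbonyl group s-cis to the reacting C3-N6 double bond. How high is the pass over that saddle point?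

Energies are electronic, at B3LYP-D3(BJ)/def2-SVP; the barrier is counted from the complex of the two partners; each number in a solvent rests on single points at the gas-phase geometries and is set against the gas phase; 0.5 kcal/mol or less counts as about the same. The calculation gives a barrier of 2.8 kcal/mol in the gas phase. Acetonitrile raises the barrier by 0.9 kcal/mol in the conductor-like model and raises it by 0.6 kcal/mol in SMD. Toluene raises the barrier by 0.5 kcal/mol in the conductor-like model and raises it by 0.3 kcal/mol in SMD: both count as about the same as in the gas phase. Between the two solvents in the conductor-like model the barrier differs by 0.4 kcal/mol, which counts as about the same. Charges are IAO charges. The labelled atoms are C3, the carbon with the acetyl group; N6, the nitrogen; C4, the methylene carbon on N6; and C1 and C2, the alkene carbons; at them C3-C2 and C4-C1 form, C2-C1 drops to a single bond, and the calculation also counts C4-N6 among the bonds that change. Signs aside, the labelled atoms bear about as much charge at the transition state as at the reactant end of the path: within 0.10 e. Take the 8,461 steps computed alike whose labelled atoms bear about as much charge, signs aside, at the transition state, within 0.10 e: in every 100 of them acetonitrile in the conductor-like model lowers the barrier in 54, leaves it about the same in 33 and raises it in 13; this step is among the 13 with the higher barrier; in SMD acetonitrile raises this step's barrier.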